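Question: which bonds change in `c1coc([C@H:6]([F:9])[CH2:3][SiH3:1])c1>>[F:9][SiH3:1].c1coc([CH:6]=[CH2:3])c1`, and where does this step stand in its class?

As drawn, from left to right, this step is a four-centre beta-elimination of a 2-substituted ethylsilane.

Si1-F9 has to form, while Si1-C3 and C6-F9 have to break. The left side is one molecule, a furan ring with a two-carbon chain on the ring carbon next to the ring oxygen. C6 is the chain carbon joined to that ring; it bears F9, one hydrogen and C3, and it is a stereocentre, drawn as one enantiomer. C3 is a methylene carbon between C6 and Si1, and Si1 carries three hydrogens. The right side is two molecules. One is fluorosilane, in which F9 has passed from C6 to Si1, the silicon bearing three hydrogens. The other is vinylfuran, with no fluorine and no silicon. Its C3-C6 rises to a double bond, which makes C3 a terminal methylene and leaves C6 with one hydrogen and the ring.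

The geometries come from B3LYP-D3(BJ)/def2-SVP and stay the same at both levels; each reaction energy is taken between the separate, relaxed molecules of the two sides; the comparison is of electronic energies in the gas phase. The reaction energy of this step is -12.9 kcal/mol at B3LYP-D3(BJ)/def2-SVP, -22.4 kcal/mol at B3LYP-D3(BJ)/def2-TZVP; that is a shift of -9.5 kcal/mol. Over 158 counted steps of this class, the median shift is -4.9 kcal/mol and eight of ten fall between -9.4 kcal/mol and -3.4 kcal/mol; among those counted, this step lies under that span. Given a further step of the class, the class's rule gives its reaction energy at B3LYP-D3(BJ)/def2-TZVP as the one at B3LYP-D3(BJ)/def2-SVP less 4.9 kcal/mol, give or take 4.5 kcal/mol, as far as that span reaches from the median; it is the shift's spread that the margin measures: how near either level comes to the true value is another matter. Applied to this step, the rule turns -12.9 kcal/mol into -17.8 kcal/mol (less 4.9 kcal/mol); the calculation at B3LYP-D3(BJ)/def2-TZVP has -22.4 kcal/mol; the difference, 4.6 kcal/mol, is outside the margin.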